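A: The bonds to make and break stand in `COc1cccc([C:3]2=[CH:2][CH2:4]O[CH2:6]2)c1>>COc1cccc(-[c:3]2[cH:2][cH:4]o[cH:6]2)c1.[H][H]`: H4-H6 forms, and H4-C4 and C6-H6 break.

B: So one bond forms and two break. Where are the two hydrogens in the reactant?

A: H4 is on C4 and H6 is on C6. Each of these carbons is a ring methylene bonded to the oxygen, so the oxygen stands between the two carbons that lose hydrogen.

B: And the rest of the ring?

A: The ring has five atoms: C3, C2, C4, the oxygen and C6. C2 and C3 share the one carbon-carbon double bond of that ring. C3 carries the aryl group, a phenyl ring with a methoxy group meta to the bond to C3, and C2 keeps its own hydrogen.

B: How does the double bond connect to the two methylene carbons?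

A: C2 is bonded to C4, and C3 is bonded to C6. Each carbon that loses hydrogen is thus a neighbour of one end of the double bond.

B: What does the ring look like once both hydrogens are gone?

A: The product is a furan with the same aryl group on C3, beside a free hydrogen molecule. All five ring atoms stay in the ring. C4-C2 gains double-bond character, C3-C6 gains double-bond character, and C2-C3 drops to a single bond.

B: And the oxygen and the aryl group?

A: The two carbon-oxygen bonds stay as drawn, and so does the bond from C3 to the aryl ring.

B: How high is the barrier for this loss of a hydrogen molecule?

A: No structure was relaxed in a solvent: each number there rests on single points at the gas-phase geometries and is set against the gas phase; energies are electronic, at B3LYP-D3(BJ)/def2-SVP, the barrier counted from the minimum at the reactant end of the path; 0.5 kcal/mol or less counts as about the same. The calculation finds a barrier of 51.3 kcal/mol in the gas phase.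

B: In the conductor-like model acetonitrile raises the barrier by 0.3 kcal/mol and toluene raises it by 0.2 kcal/mol: both count as about the same as in the gas phase.

A: In SMD acetonitrile raises the barrier by 0.4 kcal/mol and toluene raises it by 0.4 kcal/mol: both count as about the same as in the gas phase.

B: The conductor-like model and SMD lie within 0.5 kcal/mol of each other in the barrier, for each solvent.

A: The charges are IAO charges. The named atoms as drawn are the ring carbons C2, C3, C4 and C6 and the hydrogens H6 and H4: at them H4-H6 forms, H4-C4 and C6-H6 break, C4-C2 and C3-C6 gain double-bond character, and C2-C3 drops to a single bond. The named atoms bear 0.24 e less charge, whatever its sign, at the transition state than at the reactant end of the path.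

B: Of every 100 steps computed alike whose named atoms bear over 0.10 e less charge, signs aside, at the transition state, acetonitrile in the conductor-like model lowers the barrier in 31, leaves it about the same in 36 and raises it in 33: this step is one of the 36 with about the same barrier; in SMD acetonitrile leaves this step's barrier about the same.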